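In `C/[N:2]=[N+:4](\C)[N-:8]C.C1[CH:1]=[CH:9]1>>C[N:2]1[N:4](C)[N:8](C)[C@H:9]2C[C@@H:1]12`, each of the three nitrogens N2, N4 and N8 carries one methyl group, with the formal plus charge on N4 and the formal minus charge on N8. In the alkene, C1 and C9 each hold one hydrogen and share a methylene group, which makes a three-membered ring. The step drawn here, read from left to right, is a 1,3-dipolar cycloaddition of an azimine to an alkene. N2-C1 and N8-C9 are the two new bonds, so a ring of five atoms closes, and the three-membered ring stays on, fused to it. C1-C9 drops to a single bond, and N2-N4 drops to a single bond.

How high is the climb to the saddle point, which kind of energy is being quoted, and where does the count start? The calculated transition state is endo, with the reacting atoms in a ring of five atoms. What follows is electronic energy at ωB97M-V/def2-TZVP on geometries from B3LYP-D3(BJ)/def2-SVP in the gas phase wherever nothing else is named, with each barrier counted from the separated molecules. The transition state comes with a barrier of 12.7 kcal/mol in electronic energy above the separated molecules at ωB97M-V/def2-TZVP//B3LYP-D3(BJ)/def2-SVP in the gas phase.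

Now the kinds of energy, one at a time, beginning from that bare electronic energy. With zero-point energy included, the step shows a barrier of 13.9 kcal/mol in electronic energy with zero-point energy above the separated molecules at ωB97M-V/def2-TZVP//B3LYP-D3(BJ)/def2-SVP in the gas phase. Enthalpy gives a barrier of 13.3 kcal/mol in enthalpy above the separated molecules at ωB97M-V/def2-TZVP//B3LYP-D3(BJ)/def2-SVP in the gas phase. The next quantity is the one that enters the rate of a step: at a given temperature, its height fixes how readily molecules cross the saddle point. In the harmonic treatment the step has a barrier of 25.9 kcal/mol in free energy (harmonic, 1 atm) above the separated molecules at ωB97M-V/def2-TZVP//B3LYP-D3(BJ)/def2-SVP in the gas phase. With the low modes handled after Grimme, the calculation arrives at a barrier of 26.0 kcal/mol in free energy (low modes after Grimme, 1 atm) above the separated molecules at ωB97M-V/def2-TZVP//B3LYP-D3(BJ)/def2-SVP in the gas phase. A change of standard state brings a barrier of 24.0 kcal/mol in free energy (harmonic, 1 M) above the separated molecules at ωB97M-V/def2-TZVP//B3LYP-D3(BJ)/def2-SVP in the gas phase. For the low-mode treatment, that same change of standard state brings a barrier of 24.1 kcal/mol in free energy (low modes after Grimme, 1 M) above the separated molecules at ωB97M-V/def2-TZVP//B3LYP-D3(BJ)/def2-SVP in the gas phase.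

From where is all this counted? Taken from the complex that the two partners form, the transition state has a barrier of 16.8 kcal/mol in electronic energy above the complex of the two partners at ωB97M-V/def2-TZVP//B3LYP-D3(BJ)/def2-SVP in the gas phase. Enthalpy there gives a barrier of 16.1 kcal/mol in enthalpy above the complex of the two partners at ωB97M-V/def2-TZVP//B3LYP-D3(BJ)/def2-SVP in the gas phase. The free energy with the low modes after Grimme comes to a barrier of 19.3 kcal/mol in free energy (low modes after Grimme, 1 atm) above the complex of the two partners at ωB97M-V/def2-TZVP//B3LYP-D3(BJ)/def2-SVP in the gas phase. Counted from the complex of the two partners the barrier in electronic energy at B3LYP-D3(BJ)/def2-SVP in the gas phase is 5.5 kcal/mol higher than counted from the separated molecules. One caution: in a basis of this size each partner borrows the other's basis functions once the two are close, which lowers the complex and the transition state by a few kcal/mol against the separated molecules (basis-set superposition).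

The path ends at the product `CN1[C@@H]2C[C@@H]2N(C)N1C`. The step shows a -42.5 kcal/mol reaction energy in electronic energy between the minima at the two ends of the path at B3LYP-D3(BJ)/def2-SVP in the gas phase. The step has a -46.5 kcal/mol reaction energy in electronic energy between the minima at the two ends of the path at ωB97M-V/def2-TZVP//B3LYP-D3(BJ)/def2-SVP in the gas phase.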